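The bonds to be made in `Clc1ccc([N:8]=[N+:5]=[N-:4])cc1.C/[CH:7]=[CH:6]\C=O>>C[C@H:7]1[N:8](c2ccc(Cl)cc2)[N:5]=[N:4][C@H:6]1C=O` are N8-C7 and N4-C6, and no bond is drawn as breaking. C7-C6 drops to a single bond. N8-N5 drops to a single bond as well. In the azide, N8 carries the chlorophenyl ring, N5 stands in the middle of the three-nitrogen chain with a formal positive charge, and N4 is the terminal nitrogen with a formal negative charge. In the alkene, C7 carries the methyl group and C6 carries the aldehyde group, and the two groups are drawn on the same side of C7-C6. Joining N8 to C7 and N4 to C6 closes a ring of five atoms: N8, N5, N4, C6 and C7. The drawn product has a double bond between N5 and N4, no formal charges, and a stereocentre at each of C7 and C6. The chlorophenyl ring stays on N8, and the aldehyde group stays on C6. The step drawn here, read from left to right, is a 1,3-dipolar cycloaddition of an azide to an alkene. At the transition state the reacting atoms form a ring of five atoms, and the carbonyl group on C6 is s-cis: its oxygen is on the same side of its bond to C6 as the double bond C7-C6.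

Three matters now stand open: where the transition state lies, how high the barrier is, and how far the bond changes have come there. Along the path, the level is B3LYP-D3(BJ)/def2-SVP in the gas phase, the energies are given in electronic energy and a barrier is counted from the complex of the two partners, unless something else is named. The charges are IAO charges and the bond orders are of Wiberg's kind, in the IAO basis. The pairs of atoms to watch are N8 with C7 and N4 with C6. 2% into the stretch of the path in which the bonds change, the electronic energy at B3LYP-D3(BJ)/def2-SVP in the gas phase stands at 9.1 kcal/mol above the complex of the two partners; N8-C7 is 2.50 Å long (bond order 0.07), N4-C6 is 2.70 Å long (0.04). Where does the transition state lie? The transition state lies at 46% of the stretch of the path in which the bonds change. How long are N8-C7 and N4-C6 at that place? 46% into the stretch of the path in which the bonds change, the electronic energy at B3LYP-D3(BJ)/def2-SVP in the gas phase stands at 18.9 kcal/mol above the complex of the two partners; N8-C7 is 2.07 Å long (bond order 0.37), N4-C6 is 2.18 Å long (0.34). How high is the barrier at that place? In the calculation, the climb comes out as an 18.9 kcal/mol barrier above the complex of the two partners, in electronic energy at B3LYP-D3(BJ)/def2-SVP in the gas phase, with a 22.6 kcal/mol barrier above the complex of the two partners, in electronic energy at ωB97M-V/def2-TZVP//B3LYP-D3(BJ)/def2-SVP in the gas phase beside it. How far have the bond changes come at the transition state? Judged by how far the bond changes have come at the transition state, 37% on average (under 40% early, over 60% late), the transition state is early; the per cent of the stretch says where it lies on the way, which is another measure. The path runs in one stage. What do N8-C7 and N4-C6 look like at the close of the stretch in which the bonds change? 100% into the stretch of the path in which the bonds change, the electronic energy at B3LYP-D3(BJ)/def2-SVP in the gas phase stands at 8.1 kcal/mol below the complex of the two partners; N8-C7 is 1.54 Å long (bond order 0.90), N4-C6 is 1.56 Å long (0.92). The point at 100% of that stretch is not the path's end: its energy stands 7.0 kcal/mol above the minimum at the product end of the path. The calculation gives a reaction energy that comes to -15.1 kcal/mol between the minima at the two ends of the path, in electronic energy at B3LYP-D3(BJ)/def2-SVP in the gas phase.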